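The question is how the step `CC[C:8]#[N+:6][CH2-:4].C1CO[CH:9]=[CH:5]C1>>CC[C:8]1=[N:6][CH2:4][C@H:5]2CCCO[C@@H:9]12` runs along its path from the two reactants to the ring product, and how high its barrier stands.

On the left, `CC[C:8]#[N+:6][CH2-:4]` has C8 carrying an ethyl group and joined by a triple bond to N6, which holds a formal positive charge. N6 in turn carries C4, a methylene end with a formal negative charge and two hydrogens. The other reactant, `C1CO[CH:9]=[CH:5]C1`, is a ring of six atoms, five carbons and one oxygen. Its double bond runs between C9 and C5. C9 has the ring oxygen directly beside it and one hydrogen; C5 has one hydrogen and a ring methylene group.

N6 stands between C8 and C4, so the three atoms C8, N6 and C4 form the chain on which both new bonds end. C9 and C5 are the two atoms of the ring that take them up. The labels pair the ends: C8 meets C9, and C4 meets C5. Two bonds form, C8-C9 and C4-C5, so a ring closes through N6, and C9-C5 drops to a single bond. The product `CCC1=NC[C@H]2CCCO[C@@H]12` holds a five-membered ring with one nitrogen, sharing one bond with the six-membered ring, and it keeps the ethyl group on a carbon double-bonded to nitrogen. The step drawn here, read from left to right, is a 1,3-dipolar cycloaddition of a nitrile ylide to an alkene.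

The setting, unless another is named: electronic energy, B3LYP-D3(BJ)/def2-SVP, the gas phase, with a barrier measured from the complex of the two partners. Bond orders are Wiberg bond orders in the IAO basis.

On the way up, the atoms to watch are the pairs C8, C9 and C4, C5. The point at 24% of the stretch of the path in which the bonds change has an electronic energy at B3LYP-D3(BJ)/def2-SVP in the gas phase of 13.7 kcal/mol above the complex of the two partners, with 2.43 Å for C8-C9 (bond order 0.14), 2.72 Å for C4-C5 (0.12).

Where does the transition state lie? The transition state is reached at 37% of the stretch of the path in which the bonds change. How high does the barrier stand at that point? The calculation arrives at a barrier that comes to 15.4 kcal/mol in electronic energy above the complex of the two partners at B3LYP-D3(BJ)/def2-SVP in the gas phase. Beside it stands a barrier that comes to 16.8 kcal/mol in electronic energy above the complex of the two partners at ωB97M-V/def2-TZVP//B3LYP-D3(BJ)/def2-SVP in the gas phase.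

How does this transition state rank between early and late? At the transition state the two forming bonds stand, on average, at 26% of their change in bond order; under 40% counts as early and over 60% as late, so it is early; the per cent of the stretch measures something else, the place on the way. Along the path the bonds change in one stage.

Beyond the transition state, the atoms to watch stay the pairs C8, C9 and C4, C5, the ends of the new bonds. The point at 75% of the stretch of the path in which the bonds change has an electronic energy at B3LYP-D3(BJ)/def2-SVP in the gas phase of 11.0 kcal/mol below the complex of the two partners, with 1.91 Å for C8-C9 (bond order 0.76), 2.02 Å for C4-C5 (0.78). At 75% of that stretch the path is not yet at its end: the energy there lies 48.6 kcal/mol above the minimum at the product end of the path. The whole path carries a -59.6 kcal/mol reaction energy in electronic energy between the minima at the two ends of the path at B3LYP-D3(BJ)/def2-SVP in the gas phase. With the geometries unchanged, a better level, ωB97M-V/def2-TZVP, gives this step a reaction energy of -68.3 kcal/mol.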